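`C[C:8]1(C)[O:1][CH:4]=[C:3]1C=O`

Two methyl groups sit on C8, a formyl group sits on C3 and one hydrogen sits on C4, while O1 links C4 to C8: `C[C:8]1(C)[O:1][CH:4]=[C:3]1C=O>>C[C:8](C)=[C:3](C=O)[CH:4]=[O:1]`. The drawn ring has four members. The bond O1-C8 breaks, O1-C4 rises to a double bond, C3-C8 rises to a double bond, and C4-C3 drops to a single bond. In the product, C3 carries two formyl groups, one of them built from C4 and O1. As drawn, from left to right, this step is a four-electron ring opening of a 2H-oxete.

How high is the saddle point of this step, and which number does its height take in each kind of energy and from each starting point of the count? Throughout, energies are given in electronic energy at ωB97M-V/def2-TZVP//B3LYP-D3(BJ)/def2-SVP in the gas phase, unless something else is named, and a barrier is counted from the reactant at its lowest located minimum. The calculation assigns the step a barrier of 22.6 kcal/mol in electronic energy above the reactant at its lowest located minimum at ωB97M-V/def2-TZVP//B3LYP-D3(BJ)/def2-SVP in the gas phase. Zero-point energy is the first term to enter, and the step then shows a barrier of 20.9 kcal/mol in electronic energy with zero-point energy above the reactant at its lowest located minimum at ωB97M-V/def2-TZVP//B3LYP-D3(BJ)/def2-SVP in the gas phase.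

The enthalpy of activation is the difference in enthalpy between the saddle point and the reactant. For this kind of energy, the step has a barrier of 20.8 kcal/mol in enthalpy above the reactant at its lowest located minimum at ωB97M-V/def2-TZVP//B3LYP-D3(BJ)/def2-SVP in the gas phase. Going from electronic energy to enthalpy at B3LYP-D3(BJ)/def2-SVP in the gas phase lowers the barrier, counted from the reactant at its lowest located minimum, by 1.8 kcal/mol. Free energy comes next, and the harmonic treatment leads to a barrier of 21.0 kcal/mol in free energy (harmonic, 1 atm) above the reactant at its lowest located minimum at ωB97M-V/def2-TZVP//B3LYP-D3(BJ)/def2-SVP in the gas phase. Treating the low modes after Grimme leads to a barrier of 20.9 kcal/mol in free energy (low modes after Grimme, 1 atm) above the reactant at its lowest located minimum at ωB97M-V/def2-TZVP//B3LYP-D3(BJ)/def2-SVP in the gas phase. A change of standard state in the harmonic treatment gives a barrier of 21.0 kcal/mol in free energy (harmonic, 1 M) above the reactant at its lowest located minimum at ωB97M-V/def2-TZVP//B3LYP-D3(BJ)/def2-SVP in the gas phase. The same change with the low modes after Grimme gives a barrier of 20.9 kcal/mol in free energy (low modes after Grimme, 1 M) above the reactant at its lowest located minimum at ωB97M-V/def2-TZVP//B3LYP-D3(BJ)/def2-SVP in the gas phase.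

From where else can the count begin? Back in electronic energy, the minimum at the reactant end of the path serves as a starting point of its own, and the step shows a barrier of 22.6 kcal/mol in electronic energy above the minimum at the reactant end of the path at ωB97M-V/def2-TZVP//B3LYP-D3(BJ)/def2-SVP in the gas phase.

Where does the step lead? It ends at `CC(C)=C(C=O)C=O`. The step has a -14.6 kcal/mol reaction energy in electronic energy between the minima at the two ends of the path at ωB97M-V/def2-TZVP//B3LYP-D3(BJ)/def2-SVP in the gas phase. The step also has a -18.8 kcal/mol reaction energy in electronic energy between the minima at the two ends of the path at B3LYP-D3(BJ)/def2-SVP in the gas phase.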